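`C[CH2:4][O:9][C:8](C)(O)[NH:6]O`

Look at the ring of four atoms that the reacting atoms form at the saddle point: C4, O9, C8 and N6. You can trace it in the starting molecule `C[CH2:4][O:9][C:8](C)(O)[NH:6]O`. The ethyl carbon C4 hangs on O9, O9 is bonded to C8, and C8 carries N6 besides a methyl group and a hydroxyl group. What has to happen for this molecule to give `C[C:8](O)=[O:9]` and `C[CH2:4][NH:6]O`? Read it off the structures. C4-O9 breaks and N6-C8 breaks. C4-N6 forms, so the ethyl group ends up on nitrogen. C8-O9 rises to a double bond, and that is the carbonyl group of the acid. Two bonds break and one bond forms, all in the same step.

Now you need an energy, and an energy needs a convention. Here it is: energies are given in electronic energy at B3LYP-D3(BJ)/def2-SVP in the gas phase, unless something else is named, and a barrier is counted from the minimum at the reactant end of the path. The saddle point and the minima on both sides of it were optimised at that level, and every other level named below is a single point on those structures.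

How high is the barrier, then, and how much does the answer depend on the level that you ask? Those are the two open questions. Take the shifts before the barriers themselves, and start with the level that stands closest in name to the geometry's own. In the calculation, set against B3LYP-D3(BJ)/def2-SVP, B3LYP/def2-SVP//B3LYP-D3(BJ)/def2-SVP raises the barrier, counted from the minimum at the reactant end of the path, by 1.6 kcal/mol, both in electronic energy in the gas phase. Now turn to the next level, where set against B3LYP-D3(BJ)/def2-SVP, M06-2X/def2-TZVP//B3LYP-D3(BJ)/def2-SVP raises the barrier, counted from the minimum at the reactant end of the path, by 9.1 kcal/mol, both in electronic energy in the gas phase. What about the remaining level? There, set against B3LYP-D3(BJ)/def2-SVP, ωB97M-V/def2-TZVP//B3LYP-D3(BJ)/def2-SVP raises the barrier, counted from the minimum at the reactant end of the path, by 5.4 kcal/mol, both in electronic energy in the gas phase.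

With the shifts in hand, you can write the barriers side by side, in the same order of levels. For this exchange of the ethyl group from O9 to N6, the barrier in electronic energy above the minimum at the reactant end of the path in the gas phase, always with the saddle point and the minima on both sides as optimised at B3LYP-D3(BJ)/def2-SVP, comes to 56.5 kcal/mol at B3LYP-D3(BJ)/def2-SVP, 58.1 kcal/mol at B3LYP/def2-SVP, 65.6 kcal/mol at M06-2X/def2-TZVP and 61.9 kcal/mol at ωB97M-V/def2-TZVP.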